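`CC(=O)c1ccc(-[c:4]2[n:7][n:9][cH:11][n:6][n:5]2)cc1.[CH:10]#[CH:2]`

Notes to self on this step, read straight off the drawing. C4 carries the aryl ring with the acetyl group in the para position, and its ring neighbours are N5 and N7. C11 carries a hydrogen, and its ring neighbours are N6 and N9. On the other partner, C10 and C2 each carry one hydrogen and are joined by a triple bond. The step as drawn:

`CC(=O)c1ccc(-[c:4]2[n:7][n:9][cH:11][n:6][n:5]2)cc1.[CH:10]#[CH:2]>>CC(=O)c1ccc([C@:4]23[N:7]=[N:9][C@H:11]([N:6]=[N:5]2)[CH:2]=[CH:10]3)cc1`

The step drawn here, read from left to right, is a Diels-Alder reaction of an azine with an alkyne.

Two bonds form, C4-C10 and C11-C2. In the drawn product N5-N6 and N7-N9 rise to double bonds, while C4-N5, C4-N7, N6-C11 and N9-C11 drop to single bonds. C10-C2 goes from triple to double as drawn.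

What would one expect from the structures alone? The forecaster reasoned that the bare alkyne would bring no activation of its own, and that the acetylphenyl group should make the ring still more electron-poor. The forecaster expected a single stage since it saw a symmetric alkyne and two ring carbons that differed only mildly. It reasoned that the hydrogen-bearing C11 would be easier to reach, so C11-C2 should change before C4-C10. It concluded that the transition state should be central, since the gain in bonding would come late for such an alkyne.

Unless something else is named, an energy here is an electronic energy at B3LYP-D3(BJ)/def2-SVP in the gas phase and a barrier is counted from the complex of the two partners. The bond orders are of Wiberg's kind, in the IAO basis.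

Follow the path from the reactant end and watch C4-C10 and C11-C2: 25% into the stretch of the path in which the bonds change, the electronic energy at B3LYP-D3(BJ)/def2-SVP in the gas phase stands at 14.9 kcal/mol above the complex of the two partners; C4-C10 is 2.41 Å long (bond order 0.13), C11-C2 is 2.30 Å long (0.17).

Where does the transition state lie? The transition state is reached at 43% of the stretch of the path in which the bonds change. On the place of the saddle point, the blind forecast that the transition state would be central does not hold: at the transition state the two forming bonds stand, on average, at 32% of their change in bond order; under 40% counts as early and over 60% as late, so it is early; the per cent of the stretch measures something else, the place on the way.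

How high is the climb to it? The calculation gives a barrier of 20.8 kcal/mol at ωB97M-V/def2-TZVP//B3LYP-D3(BJ)/def2-SVP in the gas phase, in electronic energy, above the complex of the two partners. Beside it stands a barrier of 18.8 kcal/mol at B3LYP-D3(BJ)/def2-SVP in the gas phase, in electronic energy, above the complex of the two partners. The blind forecast of 19.0 kcal/mol for the barrier in electronic energy above the complex of the two partners at B3LYP-D3(BJ)/def2-SVP in the gas phase proved 0.2 kcal/mol too high, which counts as a hit.

Do the two new bonds change together or one after the other? The blind forecast that C11-C2 would change before C4-C10 along the path has the numbers leaning in its favour: they put C11-C2 ahead, though not by enough on every measure for a firm call. C11-C2 reaches half of its change at 52% of the stretch of the path in which the bonds change, and C4-C10 reaches half of its change at 59% of that stretch.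

Regarding the shape of the path, the blind forecast that the path would run in one stage holds: along the path the bonds change in one stage.

Check C4-C10 and C11-C2 once more: 74% into the stretch of the path in which the bonds change, the electronic energy at B3LYP-D3(BJ)/def2-SVP in the gas phase stands at 2.3 kcal/mol below the complex of the two partners; C4-C10 is 1.91 Å long (bond order 0.71), C11-C2 is 1.72 Å long (0.83).

The point at 74% of that stretch is not the path's end: its energy stands 30.4 kcal/mol above the minimum at the product end of the path. The step has a reaction energy of -32.7 kcal/mol at B3LYP-D3(BJ)/def2-SVP in the gas phase, in electronic energy, between the minima at the two ends of the path.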